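In the step `[CH2:4]=[O+:7][O-:8].Cc1ccc([CH:6]=[CH2:5])cc1>>Cc1ccc([C@H:6]2[CH2:4][O:7][O:8][CH2:5]2)cc1`, two hydrogens are the only substituents on C4 of the three-atom chain C4, O7, O8, while the alkene has two hydrogens on its terminal carbon C5 and one hydrogen and a benzene ring on C6. As drawn, from left to right, this step is a 1,3-dipolar cycloaddition of a carbonyl oxide to an alkene. In `[CH2:4]=[O+:7][O-:8]`, C4 is doubly bonded to O7, which carries the formal positive charge, and O7 is singly bonded to O8, which carries the formal negative charge. In `Cc1ccc([CH:6]=[CH2:5])cc1`, C6 and C5 are joined by a double bond, and the benzene ring on C6 has a methyl group in the para position. The product side is one molecule, `Cc1ccc([C@H:6]2[CH2:4][O:7][O:8][CH2:5]2)cc1`, with a saturated five-membered ring of C6, C4, O7, O8 and C5, in that order, and no formal charges. Two bonds form: C4-C6 joins the carbon of the carbonyl oxide to the ring-bearing carbon of the alkene, and O8-C5 joins the negatively charged oxygen to the methylene end of the alkene. C4-O7 drops to a single bond, and C6-C5 drops to a single bond. The comparison is of electronic energies in the gas phase; by reaction energy is meant the difference between the separate, relaxed molecules of the two sides; both levels are run on one set of geometries, from B3LYP-D3(BJ)/def2-SVP. For this step the calculation gives a reaction energy of -64.7 kcal/mol at B3LYP-D3(BJ)/def2-SVP and of -69.0 kcal/mol at ωB97M-V/def2-TZVP: a shift of -4.3 kcal/mol. In this class, with 241 steps counted, shifts run from -5.1 kcal/mol to -3.0 kcal/mol in eight cases of ten, with a median of -4.2 kcal/mol; among those counted, this step lies inside that span. As to a further step of the class, the class's rule gives its reaction energy at ωB97M-V/def2-TZVP as the one at B3LYP-D3(BJ)/def2-SVP less 4.2 kcal/mol, usually to within 1.2 kcal/mol (how far the span above reaches from its median); such a margin covers the move from one level to the other and says nothing of the error left at the second. Worked on this step, -64.7 kcal/mol less 4.2 kcal/mol makes -68.9 kcal/mol; the calculation at ωB97M-V/def2-TZVP has -69.0 kcal/mol; the difference, 0.1 kcal/mol, is inside the margin.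

How often such an estimate holds was counted on some computed cases of the class; for further cases it may hold less often.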